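`C[N:5]([CH:3]=[O:2])[SiH:7](C)C`

Both reactions share one core and one event. A nitrogen, N5, carries a methyl group and a dimethylsilyl group, and it is joined to a carbon, C3, that is double-bonded to oxygen O2. The hydrogen member starts as `CN(C=O)[SiH](C)C`, and its step is drawn with labels as `C[N:5]([CH:3]=[O:2])[SiH:7](C)C>>C/[N:5]=[CH:3]/[O:2][SiH:7](C)C`. Si7-O2 forms and Si7-N5 breaks in the same step, with the silicon ending up on oxygen. As drawn, N5-C3 rises to a double bond and C3-O2 drops to a single bond.

The one change sits on C3. The hydrogen there gives way to a 2-chlorophenyl group, a benzene ring with chlorine on the ring carbon next to the point of attachment, in `C[N:5]([C:3](=[O:2])c1ccccc1Cl)[SiH:7](C)C`. C3 neither gains nor loses a bond in the drawing. It is the atom next to both ends of the silicon's move: O2, which takes on Si7, and N5, which gives it up.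

For someone who makes these compounds, three questions are open. What does the swap do to the barrier? What does it do to the two bonds at silicon at the transition state? And where does the step end in each member?

Energies come in here, and what follows is electronic energy at ωB97M-V/def2-TZVP on geometries from B3LYP-D3(BJ)/def2-SVP in the gas phase wherever nothing else is named, with each barrier counted from the reactant at its lowest located minimum. For the barrier, going from the hydrogen member to the 2-chlorophenyl member lowers the barrier in electronic energy above the reactant at its lowest located minimum at ωB97M-V/def2-TZVP//B3LYP-D3(BJ)/def2-SVP in the gas phase by 3.7 kcal/mol, from 17.6 kcal/mol to 13.9 kcal/mol.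

Now the transition states, where bond orders are Wiberg bond orders in the IAO basis, at B3LYP-D3(BJ)/def2-SVP. The group on C3 stands one bond from O2 and one bond from N5, so both silicon bonds deserve a look. How long is Si7-O2 in each member, how long is Si7-N5, and how far has each bond come? In the calculation, the two members are about the same in the Si7-O2 distance, the Si7-N5 distance, the share of its change in bond order that Si7-O2 has made and the share of its change in bond order that Si7-N5 has made, all at the transition state. As for the position of the saddle point along the path, the transition state is central in both members.

Next comes the end of the step, with the silicon on oxygen: the reaction energy in electronic energy between the separate, relaxed molecules of the two sides at ωB97M-V/def2-TZVP//B3LYP-D3(BJ)/def2-SVP in the gas phase for the hydrogen member, 2.5 kcal/mol, and that for the 2-chlorophenyl member, 2.0 kcal/mol, are about the same.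

One last look at the barriers, taken from the method behind the geometries: the barrier in electronic energy above the reactant at its lowest located minimum at B3LYP-D3(BJ)/def2-SVP in the gas phase for the hydrogen member, 20.0 kcal/mol, is higher than that for the 2-chlorophenyl member, 16.0 kcal/mol.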